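The bonds to be made and broken are labelled in the reaction `C[C:6]#[C:4]C.Clc1cccc([S:2][OH:9])c1>>C/[CH:6]=[C:4](\C)[S@@:2](c1cccc(Cl)c1)=[O:9]`: C6-H9 and C4-S2 form, and O9-H9 breaks. The step drawn here, read from left to right, is a syn addition of a sulfenic acid to an alkyne over five centres, giving the vinyl sulfoxide. The alkyne `C[C:6]#[C:4]C` is a four-carbon chain with its triple bond between C6 and C4, and each of these two carbons bears one methyl group. The sulfenic acid `[OH:9][S:2]c1cccc(Cl)c1` has S2 joined to a benzene ring and to O9, and O9 carries H9; a chlorine stands on the ring meta to S2. H9 passes from O9 to C6, and S2 takes C4 as a third bonding partner. C6-C4, a triple bond in the alkyne, is drawn as a double bond in the product `C/[CH:6]=[C:4](\C)[S@:2](=[O:9])c1cccc(Cl)c1`. C6 there carries the former H9 and its methyl group; C4 carries S2 and its methyl group. The two methyl groups are drawn cis across that double bond, with H9 and S2 cis to each other. The sulfur-oxygen bond, single in the acid, is drawn double in the sulfoxide, and S2, bound to O9, C4 and a ring carbon, is a stereocentre of one drawn configuration. Barriers are heights above the separated molecules; one level serves throughout, B3LYP-D3(BJ)/def2-SVP, and the energies are electronic; no structure was relaxed in a solvent model: each such model acts on the gas-phase geometries as they are. For this step the calculation gives a barrier of 10.0 kcal/mol in the gas phase and of 12.9 kcal/mol in a conductor-like polarizable continuum model of acetonitrile; the shift with the change of medium is +2.9 kcal/mol. With 338 steps of this class counted, the median of the shifts is +3.0 kcal/mol, and +2.3 kcal/mol to +3.7 kcal/mol is the span of eight in ten; this step is one of the counted; it lies within that span. For a further step that belongs to this class, add 3.0 kcal/mol to its barrier in the gas phase to estimate the one in the conductor-like model of acetonitrile, in most cases within 0.7 kcal/mol (so far does the span reach from its median); what the margin covers is the shift's spread among the counted steps, not a model's error. Taking this step as the case, 10.0 kcal/mol plus 3.0 kcal/mol is 13.0 kcal/mol; the calculation in the conductor-like model of acetonitrile gives 12.9 kcal/mol, so that 0.1 kcal/mol lies between the two, inside the margin; without the 3.0 kcal/mol of the rule the gap is 2.9 kcal/mol.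

How often such an estimate holds was counted on some computed cases of the class; for further cases it may hold less often.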